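Bonds to make and break in `c1ccc([C:4]#[N+:3][N-:8][CH:9]=[CH2:5])nc1>>c1ccc([C:4]2=[N:3][N:8]=[CH:9][CH2:5]2)nc1`: C4-C5 is the one bond to make, and no bond has to be broken outright. The step drawn here, read from left to right, is a 1,5-electrocyclisation of an N-vinyl nitrile imine.

Start with the reactant, as my notes need it spelled out. The open chain runs C4, N3, N8, C9, C5, five atoms in a row. C4 carries the pyridine ring, attached through the ring carbon next to the pyridine nitrogen, and C4 bears no hydrogen. A triple bond joins C4 and N3. N3 has the formal positive charge, N8 the formal negative charge, and a single bond links the two. N8 in turn holds the vinyl group through C9. C9 bears one hydrogen and is double-bonded to C5, the methylene end of the chain, with two hydrogens. The pyridine ring has no atom among the bonds that change.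

Now the changes. C4-C5 forms, between the carbon with the pyridine ring and the methylene end. C4-N3 drops to a double bond. N8-C9 rises to a double bond. C9-C5 drops to a single bond. N8-N3 is drawn single on both sides, so the drawings alone give me no change to write down for it.

New in the product: a five-membered ring of C4, N3, N8, C9 and C5, with no formal charges left, and C5 now a ring methylene between C4 and C9.

Geometries from B3LYP-D3(BJ)/def2-SVP; on them electronic energies in the gas phase, barriers from the reactant at its lowest located minimum. At B3LYP-D3(BJ)/def2-SVP this step's barrier is 18.1 kcal/mol, at B3LYP-D3(BJ)/def2-TZVP 17.3 kcal/mol: a move by -0.8 kcal/mol. Its class, 52 steps computed alike, has a median of -1.1 kcal/mol for that change, with eight of ten from -1.4 kcal/mol to -0.9 kcal/mol: this step lies over the upper end of that span. The barrier at B3LYP-D3(BJ)/def2-SVP with the class's median added came within 0.3 kcal/mol of the barrier at B3LYP-D3(BJ)/def2-TZVP in eight of ten or more of these steps: allow for as much on a next step of the class. This step's own sum, 17.0 kcal/mol, misses its barrier at B3LYP-D3(BJ)/def2-TZVP by 0.3 kcal/mol: within the allowance; the allowance is the longer of the span's two sides, so a step beyond the span's nearer end can still lie within the allowance; with nothing added the two barriers lie 0.8 kcal/mol apart; this step is itself among the 52 steps counted.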